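Bonds to make and break in `Clc1ccccc1/[CH:6]=[S+:7]/[O-:2].CS[CH:9]=[CH2:3]>>CS[C@H:9]1[C@H:6](c2ccccc2Cl)[S:7][O:2][CH2:3]1`: C6-C9 and O2-C3 form, C6-S7 drops to a single bond, and C9-C3 drops to a single bond. As drawn, from left to right, this step is a 1,3-dipolar cycloaddition of a sulfine (a thiocarbonyl oxide) to an alkene. This sulfine has two forms, and this step starts from the one with the larger group on carbon across from the oxygen; its barrier and reaction energy count from that form alone. The sulfine is a chain of three atoms, C6, S7 and O2, with a formal plus charge on S7 and a formal minus charge on O2. C6 carries one hydrogen and an ortho-chlorophenyl group. The alkene is methyl vinyl sulfide: C9 carries one hydrogen and the methylthio group, and C3 is a methylene end with two hydrogens. The product is a saturated five-membered ring with no formal charges, and S7 and O2 are neighbours in it. The ortho-chlorophenyl group stands on ring carbon C6, next to S7, and the methylthio group stands on ring carbon C9. C3 is the ring methylene next to O2. C6 and C9 are the two stereocentres of the product, each drawn with a defined configuration. Nothing was optimised in a solvent model: the gas-phase geometries are kept, and the energy in such a model is computed on them as they are; as its zero a barrier has the separated molecules; barriers are told in electronic energy, at B3LYP-D3(BJ)/def2-SVP. In the gas phase this step's barrier is 9.2 kcal/mol; in a conductor-like polarizable continuum model of toluene it is 10.8 kcal/mol; that makes a shift of +1.6 kcal/mol. Looking at all 492 counted steps of this class, the same change of medium shifts the barrier by +1.3 kcal/mol in the median, and by +0.7 kcal/mol to +1.9 kcal/mol in eight of ten; this step, itself counted, lies within that span. If a further step of this class is in question, the estimate of the barrier in the conductor-like model of toluene is the value in the gas phase plus 1.3 kcal/mol, plus or minus 0.6 kcal/mol, the farthest that the span runs from its median; the margin is as wide as the shift scatters in the class and says nothing of a model's accuracy. With this step's own numbers the rule reads 9.2 kcal/mol plus 1.3 kcal/mol, or 10.5 kcal/mol, and the calculation in the conductor-like model of toluene has 10.8 kcal/mol; the two lie 0.3 kcal/mol apart, inside the margin; with nothing added the gap would be 1.6 kcal/mol. This step's numbers are for its exo transition state. A basis as small as def2-SVP describes oxidised sulfur poorly. B3LYP-D3(BJ)/def2-SVP puts this step's gas-phase barrier too low: on the same geometries ωB97M-V/def2-TZVP gives 20.7 kcal/mol.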